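`C=C/[CH:3]=[N+:2](/C)[O-:4].C[C:1](C)=[CH:5]CC#N`

Notes to self on this step. C3 carries a vinyl group and is double-bonded to N2, which bears a methyl group and O4; C1 carries two methyl groups, and its double-bond partner C5 carries a cyanomethyl group. As drawn: `C=C/[CH:3]=[N+:2](/C)[O-:4].C[C:1](C)=[CH:5]CC#N>>C=C[C@@H:3]1[N:2](C)[O:4][C:1](C)(C)[C@H:5]1CC#N`. As drawn, from left to right, this step is a 1,3-dipolar cycloaddition of a nitrone to an alkene. C3-C5 and O4-C1 form in the same step, while C3-N2 and C5-C1 each drop to a single bond. The product has a new ring of five atoms.

How high should the climb be? The forecaster reasoned that the two methyl groups on C1 would make the approach costly. It thought the vinyl group on C3 would lend the dipole a stabilization that would be partly given up on the way up. The forecaster assumed that the cyanomethyl group on C5 would activate the alkene only weakly. For the overall energy change, the forecaster reasoned that trading a carbon-carbon pi bond and the pi system of the nitrone for two new bonds would be strongly downhill. It thought the lost vinyl conjugation and four substituents pressed onto the carbons of the new ring would trim that.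

Now the numbers. The level is ωB97M-V/def2-TZVP//B3LYP-D3(BJ)/def2-SVP in the gas phase, the energies are given in electronic energy and a barrier is counted from the separated molecules, unless something else is named. The saddle point comes with a 14.6 kcal/mol barrier in electronic energy above the separated molecules at ωB97M-V/def2-TZVP//B3LYP-D3(BJ)/def2-SVP in the gas phase. The blind forecast of 17.0 kcal/mol for the barrier in electronic energy above the separated molecules at ωB97M-V/def2-TZVP//B3LYP-D3(BJ)/def2-SVP in the gas phase came out 2.4 kcal/mol too high.

The two molecules also form a complex, and that minimum gives a second starting point. From there the calculation has a 24.9 kcal/mol barrier in electronic energy above the complex of the two partners at ωB97M-V/def2-TZVP//B3LYP-D3(BJ)/def2-SVP in the gas phase. Counted from the complex of the two partners the barrier in electronic energy at B3LYP-D3(BJ)/def2-SVP in the gas phase is 13.0 kcal/mol higher than counted from the separated molecules. One caution: in a basis of this size each partner borrows the other's basis functions once the two are close, which lowers the complex and the transition state by a few kcal/mol against the separated molecules (basis-set superposition).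

Next, the level of theory. On the geometries optimised at B3LYP-D3(BJ)/def2-SVP, the saddle point's and those of the minima on both sides, the barrier in electronic energy above the separated molecules in the gas phase comes to 10.5 kcal/mol at B3LYP-D3(BJ)/def2-SVP, 16.5 kcal/mol at M06-2X/def2-TZVP, 9.5 kcal/mol at PBE0-D3(BJ)/def2-SVP, 14.7 kcal/mol at PBE0-D3(BJ)/def2-TZVP and 14.6 kcal/mol at ωB97M-V/def2-TZVP. Two shifts are worth writing down. Going from B3LYP-D3(BJ)/def2-SVP to M06-2X/def2-TZVP//B3LYP-D3(BJ)/def2-SVP, in electronic energy in the gas phase, raises the barrier, counted from the separated molecules, by 6.0 kcal/mol. Going from B3LYP-D3(BJ)/def2-SVP to PBE0-D3(BJ)/def2-TZVP//B3LYP-D3(BJ)/def2-SVP, in electronic energy in the gas phase, raises the barrier, counted from the separated molecules, by 4.2 kcal/mol.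

Last come the continuum models. The barrier, counted from the separated molecules, rises by 4.5 kcal/mol on the way from the gas phase into a conductor-like polarizable continuum model of acetonitrile, at B3LYP-D3(BJ)/def2-SVP, in electronic energy, and the barrier, counted from the separated molecules, rises by 4.4 kcal/mol on the way from the gas phase into the SMD (solvation model based on density) continuum model of acetonitrile, at B3LYP-D3(BJ)/def2-SVP, in electronic energy. In the other solvent, the barrier, counted from the separated molecules, rises by 2.4 kcal/mol on the way from the gas phase into a conductor-like polarizable continuum model of toluene, at B3LYP-D3(BJ)/def2-SVP, in electronic energy, and the barrier, counted from the separated molecules, rises by 3.5 kcal/mol on the way from the gas phase into the SMD (solvation model based on density) continuum model of toluene, at B3LYP-D3(BJ)/def2-SVP, in electronic energy.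

Where does the step lead? The path shows a -17.3 kcal/mol reaction energy in electronic energy between the minima at the two ends of the path at ωB97M-V/def2-TZVP//B3LYP-D3(BJ)/def2-SVP in the gas phase. The geometry's own level gives a -7.7 kcal/mol reaction energy in electronic energy between the minima at the two ends of the path at B3LYP-D3(BJ)/def2-SVP in the gas phase. The calculation adds a -33.0 kcal/mol reaction energy in electronic energy between the separate, relaxed molecules of the two sides at ωB97M-V/def2-TZVP//B3LYP-D3(BJ)/def2-SVP in the gas phase. The blind forecast of -21.0 kcal/mol for the reaction energy in electronic energy between the separate, relaxed molecules of the two sides at ωB97M-V/def2-TZVP//B3LYP-D3(BJ)/def2-SVP in the gas phase came out 12.0 kcal/mol too high.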